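In `COC(=O)O[C:6]([CH2:3][O:8][CH:7]=[CH2:9])=[CH2:5]>>COC(=O)O[C:6](=[CH2:3])[CH2:5][CH2:9][CH:7]=[O:8]`, the bond to be made is C9-C5: C9-C5 forms. The bond to be broken is O8-C3: O8-C3 breaks. As drawn, from left to right, this step is a Claisen-type [3,3]-sigmatropic rearrangement of an allyl vinyl or allyl aryl ether, sulfide or amine. The reactant `[CH2:9]=[CH:7][O:8][CH2:3][C:6](=[CH2:5])OC(=O)OC` is an open chain with the ether oxygen O8 at its centre. On one side of O8 stands C7, which bears one hydrogen and a double bond to C9, a methylene end: this is the vinyl part of the ether. On the other side stands C3, a methylene carbon bonded to C6, and C6 bears a double bond to C5, a second methylene end: this is the allyl part. C6 is the central carbon of the allyl part. It is the one reacting atom that carries a substituent: the oxygen of a methyl carbonate group, whose carbonyl carbon bears a methoxy group. None of the bonds of that group changes between the drawn structures. C5 and C9, the two methylene ends, are five bonds apart along the chain in the reactant, and the new bond C9-C5 joins them directly. As O8-C3 breaks, C7-O8 rises to a double bond and C9-C7 drops to a single bond. On the allyl side, C3-C6 rises to a double bond and C6-C5 drops to a single bond. At the saddle point of the calculation, the reacting atoms C3, O8, C7, C9, C5 and C6 form a ring of six atoms, in the shape of a boat. What is new in `[CH2:3]=[C:6]([CH2:5][CH2:9][CH:7]=[O:8])OC(=O)OC` is an aldehyde at C7, with O8 as its carbonyl oxygen, and a methylene end at C3, double-bonded to C6, which still bears the methyl carbonate group. On geometries from B3LYP-D3(BJ)/def2-SVP throughout: electronic energies in the gas phase, with barriers from the reactant at its lowest located minimum. -2.3 kcal/mol: by so much this step's barrier moves from B3LYP-D3(BJ)/def2-SVP, 32.0 kcal/mol, to B3LYP-D3(BJ)/def2-TZVP, 29.7 kcal/mol. The 2,091 steps of its class computed alike show -1.3 kcal/mol in the median for that change, eight of ten between -2.2 kcal/mol and -0.1 kcal/mol: this step lies under the lower end of that span. A next step of this class computed alike: its barrier at B3LYP-D3(BJ)/def2-SVP plus the class's median, give or take 1.2 kcal/mol, is what to expect at B3LYP-D3(BJ)/def2-TZVP: it held in eight of ten or more of these steps. Tried on this step: 30.7 kcal/mol expected, 29.7 kcal/mol found at B3LYP-D3(BJ)/def2-TZVP: off by 1.0 kcal/mol, inside the allowance.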